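Bonds to make and break, read off `CCS[C:2](=O)[O:6]/[C:1](C)=[CH:8]\[C:7](CC)=[O:3]>>CCS[C:2](=O)[O:3]/[C:7](CC)=[CH:8]\[C:1](C)=[O:6]`: O3-C2 forms and O6-C2 breaks. As drawn, from left to right, this step is a 1,5-shift of an acyl group between the two oxygens of an enol ester of a 1,3-dicarbonyl compound. Note to self on C2: it is a carbonyl carbon, with a doubly bonded oxygen and a sulfur carrying an ethyl group. It keeps both of those through the step, and its third partner is what changes, from O6 to O3. In the reactant O6 links C2 to C1. C1 carries a methyl group and is double-bonded to C8. C8 carries one hydrogen and a single bond to C7. C7 carries an ethyl group and is the ketone carbon, with O3 as its carbonyl oxygen. As drawn, O6 and C7 stand on the same side of the C8-C1 double bond. The chain between the two ends reads C2, O6, C1, C8, C7, O3. Neither drawn structure has a formal charge on any atom, and neither holds a ring. Four bonds of the chain change order as well. C8-C1 drops to a single bond and C7-C8 rises to a double bond. O3-C7 drops to a single bond and C1-O6 rises to a double bond. New in the product: O3 now links C2 to C7, and C7 is the enol carbon bearing the ethyl group, with O3 and C1 on the same side of the C7-C8 double bond. C1 is now the ketone carbon, bearing the methyl group and O6 as its carbonyl oxygen. Counted from the reactant at its lowest located minimum: electronic energies, gas phase, geometries from B3LYP-D3(BJ)/def2-SVP throughout. From B3LYP-D3(BJ)/def2-SVP to ωB97M-V/def2-TZVP this step's barrier goes from 18.8 kcal/mol to 19.1 kcal/mol: by +0.3 kcal/mol. That move has a median of +1.8 kcal/mol in its class (160 steps computed alike) and runs from +1.0 kcal/mol to +2.9 kcal/mol in eight of ten: this step lies under the lower end of that span. A next step of this class computed alike: its barrier at B3LYP-D3(BJ)/def2-SVP plus the class's median, give or take 1.1 kcal/mol, is what to expect at ωB97M-V/def2-TZVP: it held in eight of ten or more of these steps. Held against this step: the sum, 20.6 kcal/mol, lies 1.5 kcal/mol from the barrier at ωB97M-V/def2-TZVP, 19.1 kcal/mol: outside the allowance.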